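The carbodiimide `C[N:9]=[C:5]=Nc1ccc([N+](=O)[O-])cc1` has a central carbon, C5, with two nitrogen neighbours, each joined to it by a double bond. N9 carries a methyl group; the other nitrogen carries a phenyl ring with a nitro group opposite the point of attachment. The partner is formic acid, `[O:8]=[CH:3][OH:4]`: C3 bears one hydrogen, a doubly bonded oxygen, O8, and a hydroxyl oxygen, O4, which holds H4. The labelled reaction is `C[N:9]=[C:5]=Nc1ccc([N+](=O)[O-])cc1.[O:8]=[CH:3][OH:4]>>C[NH:9]/[C:5](=N/c1ccc([N+](=O)[O-])cc1)[O:8][CH:3]=[O:4]`. The step drawn here, read from left to right, is an addition of a carboxylic acid to a carbodiimide over a ring of six, giving the O-acylisourea.

Two bonds form, N9-H4 and C5-O8, and one breaks, O4-H4. The new link at C5 joins the carbodiimide carbon to the carbonyl oxygen of the acid, and the new link at N9 joins the methyl-bearing nitrogen to the hydrogen of the hydroxyl group. In the drawn structures N9-C5 drops to a single bond, O8-C3 drops to a single bond and C3-O4 rises to a double bond. The second nitrogen keeps its double bond to C5, and the methyl group and the aryl ring keep their places. Open are the position of the transition state, its height and the sequence of the bond changes.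

The bond orders are of Wiberg's kind, in the IAO basis. What follows is electronic energy at B3LYP-D3(BJ)/def2-SVP in the gas phase, with each barrier counted from the complex of the two partners, wherever nothing else is named. The bonds to look at are N9-H4, C5-O8 and O4-H4: 4% into the stretch of the path in which the bonds change, the electronic energy at B3LYP-D3(BJ)/def2-SVP in the gas phase stands at 4.7 kcal/mol above the complex of the two partners; N9-H4 is 1.66 Å long (bond order 0.16), C5-O8 is 2.52 Å long (0.03), O4-H4 is 1.01 Å long (0.68).

Where does the transition state lie on this stretch? The transition state is reached at 44% of the stretch of the path in which the bonds change. How high is it? The calculation gives a barrier of 15.0 kcal/mol in electronic energy above the complex of the two partners at B3LYP-D3(BJ)/def2-SVP in the gas phase. Beside it stands a barrier of 17.9 kcal/mol in electronic energy above the complex of the two partners at ωB97M-V/def2-TZVP//B3LYP-D3(BJ)/def2-SVP in the gas phase. Is this transition state early or late? Early or late is judged here by the bond orders: on average the three forming and breaking bonds have come 45% of their way at the transition state (early under 40%, late over 60%), which makes it central; the place on the way, in per cent of the stretch, is a second measure.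

Which bonds have come furthest at the transition state? At the transition state, C5-O8 is less advanced than N9-H4, and at the transition state, O4-H4 and N9-H4 are about equally far along. Do the bonds change together or one after the other? Along the path N9-H4 changes before C5-O8, and along the path O4-H4 changes before C5-O8. Along the path O4-H4 and N9-H4 change together. Along the path the bonds change in one stage. At which points of the stretch is each bond half changed? N9-H4 is half changed at 43% of the stretch of the path in which the bonds change, O4-H4 is half changed at 43% of that stretch, and C5-O8 is half changed at 62% of that stretch.

Now the bond to look at is C5-O8, beside N9-H4 and O4-H4: 96% into the stretch of the path in which the bonds change, the electronic energy at B3LYP-D3(BJ)/def2-SVP in the gas phase stands at 2.5 kcal/mol below the complex of the two partners; N9-H4 is 1.02 Å long (bond order 0.80), C5-O8 is 1.47 Å long (0.85), O4-H4 is 1.71 Å long (0.08). From the point at 96% of that stretch the energy has 6.1 kcal/mol yet to fall to the minimum at the product end of the path. The step comes out with a reaction energy of -8.6 kcal/mol in electronic energy between the minima at the two ends of the path at B3LYP-D3(BJ)/def2-SVP in the gas phase.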